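The forecaster had the drawing of the step, the bonds that change, the level and the medium, and that was all; it had no number from the calculation. The step as drawn is `C[C:4]([CH:1]=[CH2:3])=[CH2:5].Brc1ccc(C[CH:7]=[O:8])cc1>>C[C:4]1=[CH:1][CH2:3][O:8][C@H:7](Cc2ccc(Br)cc2)[CH2:5]1`. As drawn, from left to right, this step is a hetero-Diels-Alder reaction of a diene with a heterodienophile. Partner A is `[CH2:3]=[CH:1][C:4](=[CH2:5])C`, which bears C1, C3, C4 and C5, and partner B is `[O:8]=[CH:7]Cc1ccc(Br)cc1`, which bears C7 and O8. A chemist can read the rest off the drawing. C5-C7 and C3-O8 form, C7-O8 drops to a single bond, and C4-C1 rises to a double bond inside a six-membered ring that holds O8. C5-C4 and C1-C3 drop to single bonds. The methyl group stays on C4, and C7 keeps the methylene that links it to the brominated aryl ring.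

The forecaster reasoned about three things: the barrier, the two new bond lengths and the position of the transition state. The forecaster reasoned that an aldehyde with no activating group and no Lewis acid should be a poor partner. It judged that one methyl group should make partner A only modestly electron rich. It expected a climb well above that of a typical all-carbon cycloaddition of an activated alkene. The forecaster reasoned that C7 should be the electrophilic end of the carbonyl and that C5 should be the nucleophilic end of the diene. It expected C5-C7 to be considerably more advanced than C3-O8 at the transition state. The forecaster thought that carbon-oxygen bonds would form at somewhat shorter distances, but it judged that the lag of C3-O8 should still leave that bond the longer of the two. The forecaster reasoned that a mildly exothermic step with a hard climb should have a central transition state.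

Now the calculation. Here the level is PBE0-D3(BJ)/def2-SVP//B3LYP-D3(BJ)/def2-SVP in the gas phase, energies are told in electronic energy and a barrier is measured from the separated molecules, save where something else is named. The calculation follows the exo path, where the reacting atoms form a ring of six atoms. The whole step carries a -38.3 kcal/mol reaction energy in electronic energy between the separate, relaxed molecules of the two sides at PBE0-D3(BJ)/def2-SVP//B3LYP-D3(BJ)/def2-SVP in the gas phase. The climb comes out first as a barrier that comes to 17.6 kcal/mol in electronic energy above the separated molecules at B3LYP-D3(BJ)/def2-SVP in the gas phase. Next comes a barrier that comes to 15.7 kcal/mol in electronic energy above the separated molecules at PBE0-D3(BJ)/def2-SVP//B3LYP-D3(BJ)/def2-SVP in the gas phase. The blind forecast of 26.0 kcal/mol for the barrier in electronic energy above the separated molecules at PBE0-D3(BJ)/def2-SVP//B3LYP-D3(BJ)/def2-SVP in the gas phase turned out 10.3 kcal/mol too high.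

On the cost of getting the partners into shape, the electronic distortion energy of partner A at B3LYP-D3(BJ)/def2-SVP in the gas phase, 26.7 kcal/mol, is larger than that of partner B, 15.0 kcal/mol. Once in that shape, the partners show an electronic interaction energy of -24.2 kcal/mol between the two distorted partners at the transition state at B3LYP-D3(BJ)/def2-SVP in the gas phase.

The carbon-carbon bond shows a C5-C7 distance of 2.02 Å at the transition state, and the finished ring has a C5-C7 distance of 1.53 Å at the product end of the path. The blind forecast of 2.02 Å for C5-C7 at the transition state turned out exactly right, which counts as a hit. On the oxygen side stand a C3-O8 distance of 2.10 Å and a C3-O8 distance of 1.41 Å at the product end of the path. The blind forecast of 2.40 Å for C3-O8 at the transition state turned out 0.30 Å too long.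

For the electrons, one convention comes in: by bond order is meant the Wiberg bond order in the IAO basis, by charge the IAO charge, at B3LYP-D3(BJ)/def2-SVP. Partner A has given up 0.23 e of charge at the transition state, and partner B has taken up 0.23 e of charge at the transition state. On the orbital side, the gap from the HOMO of partner B to the LUMO of partner A at B3LYP-D3(BJ)/def2-SVP, 5.9 eV, is larger than the gap from the HOMO of partner A to the LUMO of partner B at B3LYP-D3(BJ)/def2-SVP, 5.4 eV.

The two new bonds carry C5-C7 with a bond order of 0.48 at the transition state and C3-O8 with a bond order of 0.31. The old framework of the diene has C4-C1 with a bond order of 1.36, C5-C4 with a bond order of 1.39 and C1-C3 with a bond order of 1.52, and the carbonyl has C7-O8 with a bond order of 1.45. C5-C7 stands at 48% of its change in bond order, and C3-O8 stands at 32% of its change in bond order. On average the two forming bonds stand at 40% of their change in bond order. Along the path the bonds change in one stage. The blind forecast that the transition state would be central holds: the saddle point is central. With the geometries unchanged, a better level, ωB97M-V/def2-TZVP, gives this step a barrier of 23.6 kcal/mol and a reaction energy of -29.5 kcal/mol.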